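Start with the groups at the reacting atoms, which the drawing gives plainly: `[CH:6]#[N+:9][NH-:1].CC(=O)O[CH:7]=[CH2:3]>>CC(=O)O[C@@H:7]1[CH:6]=[N:9][NH:1][CH2:3]1`. The step drawn here, read from left to right, is a 1,3-dipolar cycloaddition of a nitrile imine to an alkene. In the nitrile imine, C6 carries one hydrogen and a triple bond to N9. N9 bears the formal positive charge and no hydrogen, while N1, joined to N9, bears one hydrogen and the formal negative charge. The alkene is vinyl acetate: C7 carries one hydrogen and the acetate oxygen, and C3 is the methylene end of the double bond. Two bonds form: C6-C7 at the acetate-bearing carbon and N1-C3 at the methylene end. C7-C3 drops to a single bond. C6-N9 is drawn as a double bond in the product, where neither nitrogen carries a formal charge. The product ring has five atoms, C7, C6, N9, N1 and C3, and C7 is drawn as a stereocentre. Nothing was optimised in a solvent model: the gas-phase geometries are kept, and the energy in such a model is computed on them as they are; barriers are told in electronic energy, at B3LYP-D3(BJ)/def2-SVP; barriers are heights above the separated molecules. This step's barrier is 6.7 kcal/mol in the gas phase and 8.6 kcal/mol in a conductor-like polarizable continuum model of toluene: the change of medium shifts the barrier by +1.9 kcal/mol. With 217 steps of this class counted, eight of ten shifts lie from +0.8 kcal/mol to +1.7 kcal/mol, around a median of +1.2 kcal/mol; this step, itself counted, lies above that span. Turning to a further step of this class, the class's rule gives that step's barrier in the conductor-like model of toluene as the one in the gas phase plus 1.2 kcal/mol; the margin on that is 0.5 kcal/mol, the span's greatest distance from the median; the margin is on the shift alone, not on how true the continuum model is. On the present step 6.7 kcal/mol plus 1.2 kcal/mol comes out at 7.9 kcal/mol; computed in the conductor-like model of toluene, the barrier is 8.6 kcal/mol; the two lie 0.7 kcal/mol apart, outside the margin; had nothing been added, 1.9 kcal/mol would lie between the two.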